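Begin with what is drawn, before any number: `N#CC[C@@H:3]1[CH2:6][C@H:4]2[CH:5]=[CH:2][C@@H:9]1[CH:1]=[CH:11]2>>N#CC[CH:3]=[CH2:6].[cH:4]1[cH:5][cH:2][cH:9][cH:1][cH:11]1`. The frame is a bicyclic diene, and the drawing asks for two bonds to break, C4-C6 and C9-C3, while C3-C6 rises to a double bond and the six remaining ring carbons end up as benzene. The group that varies stands on C3, an atom that loses a bond, so it sits directly on a reacting atom. In this member it is a cyanomethyl group, with a saturated methylene carbon between C3 and the cyano group. The other member, `N#Cc1ccc([C@@H:3]2[CH2:6][C@H:4]3[CH:5]=[CH:2][C@@H:9]2[CH:1]=[CH:11]3)cc1`, carries a 4-cyanophenyl group, with a ring carbon bonded directly to C3 and the cyano group at the para position of that ring. Nothing else in the two molecules differs. What can be said about the barriers from this alone, and how far can it be trusted?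

The forecaster reasoned that C3 would take on some radical character at the transition state. An aryl ring on C3 should conjugate with the forming alkene and spread that character out. A cyano group behind a methylene carbon could not conjugate in this way, and it would act only as a weak inductive acceptor. The forecaster expected the cyanomethyl group to behave close to a plain alkyl group. The forecaster also expected the conjugation of the aryl product to be partly felt at the transition state. The forecaster concluded that the 4-cyanophenyl member would have the lower barrier, and it guessed a definite size for the gap.

Unless the sentence names something else, read every energy as electronic energy at ωB97M-V/def2-TZVP on geometries from B3LYP-D3(BJ)/def2-SVP in the gas phase and every barrier as measured from the reactant at its lowest located minimum. The blind forecast that the 4-cyanophenyl member would have the lower barrier holds: the barrier in electronic energy above the reactant at its lowest located minimum at ωB97M-V/def2-TZVP//B3LYP-D3(BJ)/def2-SVP in the gas phase for the 4-cyanophenyl member, 31.3 kcal/mol, is lower than that for the cyanomethyl member, 35.6 kcal/mol. As for the size of the gap, the blind forecast of 3.0 kcal/mol for the gap by which the 4-cyanophenyl member would lie below the other, both barriers taken in electronic energy above the reactant at its lowest located minimum at ωB97M-V/def2-TZVP//B3LYP-D3(BJ)/def2-SVP in the gas phase, came out 1.3 kcal/mol too small, which counts as a hit. Stated from one member to the other, the barrier in electronic energy above the reactant at its lowest located minimum at ωB97M-V/def2-TZVP//B3LYP-D3(BJ)/def2-SVP in the gas phase of the 4-cyanophenyl member lies 4.3 kcal/mol below that of the cyanomethyl member.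

Two barriers alone leave open what the atoms are doing at the saddle point. The group stands on C3. The bond to ask about is then C9-C3. By bond order is meant the Wiberg bond order in the IAO basis, at B3LYP-D3(BJ)/def2-SVP. How long is that bond in each member? C9-C3 at the transition state of the 4-cyanophenyl member, 2.30 Å, is longer than that bond at the transition state of the cyanomethyl member, 2.14 Å. A length is one measure; how much of its change in bond order has the bond made? The share of its change in bond order that C9-C3 has made at the transition state of the cyanomethyl member, 51%, is smaller than that at the transition state of the 4-cyanophenyl member, 61%.

Then comes C4-C6, which holds C6, the neighbour of C3, and which faces the same two questions. C4-C6 at the transition state of the cyanomethyl member, 2.06 Å, is longer than that bond at the transition state of the 4-cyanophenyl member, 1.92 Å, and the share of its change in bond order that C4-C6 has made at the transition state of the cyanomethyl member, 47%, is larger than that at the transition state of the 4-cyanophenyl member, 39%. Do the two bonds keep pace inside one member? Take each member by itself: at the transition state of the cyanomethyl member, C9-C3 and C4-C6 are about equally far along, and at the transition state of the 4-cyanophenyl member, C4-C6 is less advanced than C9-C3. And where on the path do these saddle points stand? The transition state is central in both members.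

Where does the step end for each member? The reaction energy in electronic energy between the separate, relaxed molecules of the two sides at ωB97M-V/def2-TZVP//B3LYP-D3(BJ)/def2-SVP in the gas phase for the cyanomethyl member, 0.6 kcal/mol, is higher than that for the 4-cyanophenyl member, -2.6 kcal/mol. What do the barriers look like at the level used for the geometries? The barrier in electronic energy above the reactant at its lowest located minimum at B3LYP-D3(BJ)/def2-SVP in the gas phase for the cyanomethyl member, 28.6 kcal/mol, is higher than that for the 4-cyanophenyl member, 22.6 kcal/mol.

Does the C4-C6 distance at the transition state go along with the barrier in this pair?

In this pair the lower barrier in electronic energy above the reactant at its lowest located minimum at ωB97M-V/def2-TZVP//B3LYP-D3(BJ)/def2-SVP in the gas phase goes with the shorter C4-C6 distance at the transition state.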